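In `[CH2:2]=[N+:1]=[N-:7].CC(=O)[C:4]1=[CH:3]C(=O)C=CC1=O>>CC(=O)[C@@:4]12C(=O)C=CC(=O)[C@@H:3]1[CH2:2][N:1]=[N:7]2`, C4 of the six-membered ring carries the acetyl group and a ring carbonyl, and its double-bond partner C3 carries one hydrogen and the other ring carbonyl. C4 therefore has two carbonyl carbons next to it, and C3 has one. The remaining two ring carbons each hold a hydrogen and share a second carbon-carbon double bond, which bears no label. The other partner is a chain of three atoms: C2 is a methylene end, N1 in the middle bears a formal positive charge, and N7 at the terminus bears a formal negative charge.

Which end of the chain goes to which ring carbon? The product settles this as drawn: C2 is bonded to C3, and N7 is bonded to C4. C3 now holds its hydrogen, its ring carbonyl and the methylene carbon. C4 holds the acetyl group, its ring carbonyl and N7, and it has no hydrogen.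

What must happen to the bonds on the way there? C2-C3 forms, and N7-C4 forms. C2-N1 drops to a single bond, and C3-C4 drops to a single bond. N1-N7 is drawn as a double bond on both sides, and the formal charges on N1 and N7 are gone in the product. A new ring closes through C2, N1, N7, C4 and C3, and it shares C3-C4 with the six-membered ring, which keeps both of its carbonyls and its unlabelled double bond.

All of this belongs to the same step, and at the saddle point the reacting atoms form a ring of five atoms. How high is the barrier to this step?

No structure was relaxed in a solvent: each number there rests on single points at the gas-phase geometries and is set against the gas phase; energies are electronic, at B3LYP-D3(BJ)/def2-SVP, the barrier counted from the complex of the two partners; 0.5 kcal/mol or less counts as about the same. The calculation finds a barrier of 5.9 kcal/mol in the gas phase for this step. The acetyl group on C4 stands unchanged in the product as drawn. For acetonitrile, the conductor-like model lowers the barrier by 2.5 kcal/mol; SMD lowers it by 2.1 kcal/mol. C3 is the one labelled ring carbon that bears a hydrogen. For toluene, the conductor-like model lowers the barrier by 1.3 kcal/mol; SMD lowers it by 0.7 kcal/mol. In the product as drawn, C3 and C4 are stereocentres. Acetonitrile leaves the barrier 1.2 kcal/mol below where toluene leaves it, both in the conductor-like model.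

Charges are IAO charges. The labelled atoms are the methylene carbon C2, the nitrogens N1 and N7, and the ring carbons C3 and C4, and at them C2-C3 and N7-C4 form and C2-N1 and C3-C4 drop to single bonds. Signs aside, the labelled atoms bear 0.20 e less charge at the transition state than at the reactant end of the path. Of every 100 steps computed alike whose labelled atoms bear over 0.10 e less charge, signs aside, at the transition state, acetonitrile in the conductor-like model lowers the barrier in 31, leaves it about the same in 35 and raises it in 34: this step is one of the 31 with the lower barrier; in SMD acetonitrile lowers this step's barrier.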